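I start with the ring of atoms in which the bonds change. I trace it in `C1CC1[C@H:3]([O:5][CH:6]=[CH2:9])[CH:7]=[CH2:2]`: C3, O5, C6, C9, then across a gap to C2, then C7, and back to C3. At the saddle point these reacting atoms form a ring of six, and its shape is a boat.

Now the bonds, one by one. C9-C2 forms; it joins the two methylene ends. O5-C3 breaks. C6-O5 rises to a double bond, which gives the aldehyde group. C3-C7 rises to a double bond. C9-C6 drops to a single bond. C7-C2 drops to a single bond. The cyclopropyl group on C3 stays as it is. I write down the product: `C1CC1/[CH:3]=[CH:7]\[CH2:2][CH2:9][CH:6]=[O:5]`. Good, that is the step.

Next I need an energy, and an energy needs a convention. Here the level is B3LYP-D3(BJ)/def2-SVP in the gas phase and the energies are given in electronic energy, unless something else is named; a barrier is counted from the reactant at its lowest located minimum. The saddle point and the minima on both sides were optimised there. Every other level is a single point on those structures.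

What is open? How high is the barrier? What does each other level do to it? What does the reaction energy come to?

I take the shifts in order of the names. I begin with the nearest name: going from B3LYP-D3(BJ)/def2-SVP to B3LYP/def2-SVP//B3LYP-D3(BJ)/def2-SVP, in electronic energy in the gas phase, raises the barrier, counted from the reactant at its lowest located minimum, by 1.9 kcal/mol. I move on to the next one with the same basis set: going from B3LYP-D3(BJ)/def2-SVP to PBE0-D3(BJ)/def2-SVP//B3LYP-D3(BJ)/def2-SVP, in electronic energy in the gas phase, raises the barrier, counted from the reactant at its lowest located minimum, by 3.7 kcal/mol. I turn to the other basis set: going from B3LYP-D3(BJ)/def2-SVP to M06-2X/6-311+G(d,p)//B3LYP-D3(BJ)/def2-SVP, in electronic energy in the gas phase, raises the barrier, counted from the reactant at its lowest located minimum, by 7.5 kcal/mol. One level remains: going from B3LYP-D3(BJ)/def2-SVP to ωB97X-D/6-311+G(d,p)//B3LYP-D3(BJ)/def2-SVP, in electronic energy in the gas phase, raises the barrier, counted from the reactant at its lowest located minimum, by 5.1 kcal/mol.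

Now the barriers themselves. For the geometry's own level I note a barrier of 29.6 kcal/mol in electronic energy above the reactant at its lowest located minimum at B3LYP-D3(BJ)/def2-SVP in the gas phase. Beside it I put a barrier of 31.5 kcal/mol in electronic energy above the reactant at its lowest located minimum at B3LYP/def2-SVP//B3LYP-D3(BJ)/def2-SVP in the gas phase. Then comes a barrier of 33.3 kcal/mol in electronic energy above the reactant at its lowest located minimum at PBE0-D3(BJ)/def2-SVP//B3LYP-D3(BJ)/def2-SVP in the gas phase. After that I write a barrier of 37.1 kcal/mol in electronic energy above the reactant at its lowest located minimum at M06-2X/6-311+G(d,p)//B3LYP-D3(BJ)/def2-SVP in the gas phase. The list closes with a barrier of 34.8 kcal/mol in electronic energy above the reactant at its lowest located minimum at ωB97X-D/6-311+G(d,p)//B3LYP-D3(BJ)/def2-SVP in the gas phase.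

The reaction energies get the same walk. The optimised structures yield a reaction energy in electronic energy between the separate, relaxed molecules of the two sides at B3LYP-D3(BJ)/def2-SVP in the gas phase that comes to -16.7 kcal/mol. Next to it stands a reaction energy in electronic energy between the separate, relaxed molecules of the two sides at B3LYP/def2-SVP//B3LYP-D3(BJ)/def2-SVP in the gas phase that comes to -17.2 kcal/mol. I continue with a reaction energy in electronic energy between the separate, relaxed molecules of the two sides at PBE0-D3(BJ)/def2-SVP//B3LYP-D3(BJ)/def2-SVP in the gas phase that comes to -18.1 kcal/mol. Then I have a reaction energy in electronic energy between the separate, relaxed molecules of the two sides at M06-2X/6-311+G(d,p)//B3LYP-D3(BJ)/def2-SVP in the gas phase that comes to -15.8 kcal/mol. I finish with a reaction energy in electronic energy between the separate, relaxed molecules of the two sides at ωB97X-D/6-311+G(d,p)//B3LYP-D3(BJ)/def2-SVP in the gas phase that comes to -19.6 kcal/mol.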